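The reactant `CC[C:8]1=[CH:6][C@@H:2]2CC[C@H:1]1[C:3]2=[O:5]` is a bridged bicyclic ketone. An ethyl group sits on C8, an alkene carbon bonded to the bridgehead C1. The other alkene carbon, C6, carries one hydrogen and is bonded to the bridgehead C2. The carbonyl carbon C3, double-bonded to O5, spans C1 and C2 as a one-carbon bridge, and two methylene groups form the remaining link between the bridgeheads.

What has to change on the way to `CC[C:8]1=[CH:1]CC[CH:2]=[CH:6]1` and `[C-:3]#[O+:5]`? C2-C3 breaks and C1-C3 breaks, and the bridge leaves as carbon monoxide, in which C3-O5 is drawn as a triple bond. In the ring left over, C2-C6 rises to a double bond, C8-C1 rises to a double bond and C6-C8 drops to a single bond. The ethyl group stays on C8.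

How high is the barrier of this step, and what energy lies between its two sides? The saddle point and the minima on both sides were optimised at B3LYP-D3(BJ)/def2-SVP. The level is B3LYP-D3(BJ)/def2-SVP in the gas phase and the energies are given in electronic energy, unless something else is named; a barrier is counted from the reactant at its lowest located minimum. For this step the calculation gives a barrier of 34.9 kcal/mol in electronic energy above the reactant at its lowest located minimum at B3LYP-D3(BJ)/def2-SVP in the gas phase. Between the two sides stands a reaction energy of 11.4 kcal/mol in electronic energy between the separate, relaxed molecules of the two sides at B3LYP-D3(BJ)/def2-SVP in the gas phase.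

How far do the numbers differ at other levels, each a single point on those geometries?

Which barrier comes from changing the functional part of the level's name alone? On those geometries the step has a barrier of 35.4 kcal/mol in electronic energy above the reactant at its lowest located minimum at B3LYP/def2-SVP//B3LYP-D3(BJ)/def2-SVP in the gas phase. Next to that barrier stands a reaction energy of 7.3 kcal/mol in electronic energy between the separate, relaxed molecules of the two sides at B3LYP/def2-SVP//B3LYP-D3(BJ)/def2-SVP in the gas phase. In electronic energy in the gas phase, the change from B3LYP-D3(BJ)/def2-SVP to B3LYP/def2-SVP//B3LYP-D3(BJ)/def2-SVP moves the barrier, counted from the reactant at its lowest located minimum, by 0.5 kcal/mol, which counts as about the same.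

And with the basis set changed and the functional part kept? On the same geometries the step now carries a barrier of 33.2 kcal/mol in electronic energy above the reactant at its lowest located minimum at B3LYP-D3(BJ)/6-31G(d)//B3LYP-D3(BJ)/def2-SVP in the gas phase. With it comes a reaction energy of 11.4 kcal/mol in electronic energy between the separate, relaxed molecules of the two sides at B3LYP-D3(BJ)/6-31G(d)//B3LYP-D3(BJ)/def2-SVP in the gas phase. In electronic energy in the gas phase, the change from B3LYP-D3(BJ)/def2-SVP to B3LYP-D3(BJ)/6-31G(d)//B3LYP-D3(BJ)/def2-SVP lowers the barrier, counted from the reactant at its lowest located minimum, by 1.7 kcal/mol.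

Last comes a level whose name differs in both parts. On those geometries the calculation arrives at a barrier of 40.4 kcal/mol in electronic energy above the reactant at its lowest located minimum at ωB97X-D/def2-TZVP//B3LYP-D3(BJ)/def2-SVP in the gas phase. Beside it stands a reaction energy of 10.3 kcal/mol in electronic energy between the separate, relaxed molecules of the two sides at ωB97X-D/def2-TZVP//B3LYP-D3(BJ)/def2-SVP in the gas phase. In electronic energy in the gas phase, the change from B3LYP-D3(BJ)/def2-SVP to ωB97X-D/def2-TZVP//B3LYP-D3(BJ)/def2-SVP raises the barrier, counted from the reactant at its lowest located minimum, by 5.5 kcal/mol.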